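`F[C:6]([CH:8]=[CH2:9])=[CH2:4].Clc1ccccc1[CH:1]=[O:3]`

Same in both reactions: the aldehyde `[O:3]=[CH:1]c1ccccc1Cl`, the four-carbon chain of the diene, and the two bonds that form, C9-C1 and C4-O3. The diene's C9 end meets the aldehyde carbon C1, its C4 end meets O3, and a six-membered ring holding O3 closes. The fluoro reaction as drawn is `F[C:6]([CH:8]=[CH2:9])=[CH2:4].Clc1ccccc1[CH:1]=[O:3]>>F[C:6]1=[CH:8][CH2:9][C@@H:1](c2ccccc2Cl)[O:3][CH2:4]1`, and the chloro one is `Cl[C:6]([CH:8]=[CH2:9])=[CH2:4].Clc1ccccc1[CH:1]=[O:3]>>Clc1ccccc1[C@@H:1]1[CH2:9][CH:8]=[C:6](Cl)[CH2:4][O:3]1`. C1-O3, C9-C8 and C6-C4 each drop to a single bond, while C8-C6 rises to a double bond.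

The one change is the halogen on C6: fluoro in `[CH2:9]=[CH:8][C:6](=[CH2:4])F`, chloro in `[CH2:9]=[CH:8][C:6](=[CH2:4])Cl`. C6 gets no new bond partner of its own, but it is bonded directly to C4, one end of the new C4-O3 bond. C9-C1 is the new bond on the opposite end of the chain.

Open questions for these notes. How much does the swap move the barrier? Does C4-O3, the new bond next to the halogen's carbon, come out differently at the transition state, and does C9-C1? What charge sits on C4? Where does each reaction end?

Energies now. The setting, unless another is named: electronic energy, ωB97M-V/def2-TZVP//B3LYP-D3(BJ)/def2-SVP, the gas phase, with a barrier measured from the separated molecules. For the barrier, going from the chloro member to the fluoro member raises the barrier in electronic energy above the separated molecules at ωB97M-V/def2-TZVP//B3LYP-D3(BJ)/def2-SVP in the gas phase by 2.1 kcal/mol, from 26.7 kcal/mol to 28.8 kcal/mol.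

On to the two transition states, each with the reacting atoms in a ring of six atoms, exo. By bond order is meant the Wiberg bond order in the IAO basis, by charge the IAO charge, at B3LYP-D3(BJ)/def2-SVP. Start with C4-O3 and hold it against C9-C1 in the chloro member: C4-O3 and C9-C1 are about equally far along at the transition state of the chloro member. Then the fluoro member: at the transition state of the fluoro member, C9-C1 and C4-O3 are about equally far along. Along the path, the transition state is central in both members. Going through the bonds and atoms side by side, the two members are about the same in the share of its change in bond order that C9-C1 has made, the share of its change in bond order that C4-O3 has made, the charge on C9, the charge on C1 and the charge on O3, all at the transition state.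

Next, the carbon bonded to C6: the charge on C4 at the transition state of the chloro member, -0.12 e, is more positive than that at the transition state of the fluoro member, -0.16 e.

At the end of the path, with the ring closed, the reaction energy in electronic energy between the separate, relaxed molecules of the two sides at ωB97M-V/def2-TZVP//B3LYP-D3(BJ)/def2-SVP in the gas phase for the chloro member, -27.2 kcal/mol, is lower than that for the fluoro member, -25.1 kcal/mol.

Finally, the barrier once again, from the geometry calculation: the barrier in electronic energy above the separated molecules at B3LYP-D3(BJ)/def2-SVP in the gas phase for the fluoro member, 23.0 kcal/mol, is higher than that for the chloro member, 21.3 kcal/mol.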